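`C[C:3]1([OH:6])CO[CH2:4]1`

Question: what does replacing the hydrogen on C3 of this ring alcohol by a methyl group do to the barrier of its ring-opening hydrogen shift, and what does each transition state look like?

The structures give the starting point. The methyl member is `C[C:3]1([OH:6])CO[CH2:4]1`, the hydrogen member `[OH:6][CH:3]1CO[CH2:4]1`. Each is a four-membered ring that holds one oxygen, and C3 bears the hydroxyl group O6-H6. The ring neighbour C4 is a methylene group bonded to the ring oxygen. The methyl member reacts as `C[C:3]1([OH:6])CO[CH2:4]1>>C[C:3](CO[CH3:4])=[O:6]`. The bond O6-H6 breaks, C3-C4 breaks, and C4-H6 forms. C3 ends as a carbonyl carbon and C4 as the methyl of a methyl ether. The varied group sits directly on C3, an atom that gives up a bond. The products are `COCC(C)=O` and `COCC=O`.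

The forecaster reasoned that C3 would carry developing carbonyl character at the transition state. It reasoned that a methyl group would stabilise such a centre and that part of this stabilisation should appear at the saddle point. The forecaster thought that the added substituent would also weaken the ring bond being cleaved. It therefore expected the methyl member to have the lower barrier, by a clear margin.

The convention for energies: unless something else is named, an energy here is an electronic energy at ωB97M-V/def2-TZVP on geometries from B3LYP-D3(BJ)/def2-SVP in the gas phase, and a barrier is counted from the minimum at the reactant end of the path. On the order of the two members, the blind forecast that the methyl member would have the lower barrier holds: the barrier in electronic energy above the minimum at the reactant end of the path at ωB97M-V/def2-TZVP//B3LYP-D3(BJ)/def2-SVP in the gas phase for the methyl member, 78.8 kcal/mol, is lower than that for the hydrogen member, 82.2 kcal/mol. As for its size, the blind forecast of 2.0 kcal/mol for the gap by which the methyl member would lie below the other, both barriers taken in electronic energy above the minimum at the reactant end of the path at ωB97M-V/def2-TZVP//B3LYP-D3(BJ)/def2-SVP in the gas phase, came out 1.4 kcal/mol too small, which counts as a hit. Stated directly, the barrier in electronic energy above the minimum at the reactant end of the path at ωB97M-V/def2-TZVP//B3LYP-D3(BJ)/def2-SVP in the gas phase of the methyl member lies 3.4 kcal/mol below that of the hydrogen member.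

The reacting atoms H6, O6, C3 and C4 form a ring of four atoms at each saddle point. The changed group stands on C3. The bond to ask about next is C3-C4: C3-C4 at the transition state of the methyl member, 1.97 Å, is longer than that bond at the transition state of the hydrogen member, 1.92 Å. The optimised saddle point of the methyl member has 1.52 Å for C4-H6 and 1.30 Å for O6-H6 and 1.97 Å for C3-C4 at the transition state of the methyl member. That of the hydrogen member has 1.53 Å for C4-H6 and 1.33 Å for O6-H6 and 1.92 Å for C3-C4 at the transition state of the hydrogen member.

A word on terms: by bond order is meant the Wiberg bond order in the IAO basis, at B3LYP-D3(BJ)/def2-SVP. Within the methyl member, at the transition state of the methyl member, C4-H6 is less advanced than C3-C4, and O6-H6 is further along than C4-H6 at the transition state of the methyl member. Turning to the other member, at the transition state of the hydrogen member, C4-H6 is less advanced than C3-C4, and at the transition state of the hydrogen member, O6-H6 is further along than C4-H6. Across the pair, the two members are about the same in the C4-H6 distance, the O6-H6 distance, the mean share of their change in bond order that the three forming and breaking bonds have made and the synchronicity, all at the transition state. Along the path, the transition state is central in both members. At the product end, the reaction energy in electronic energy between the minima at the two ends of the path at ωB97M-V/def2-TZVP//B3LYP-D3(BJ)/def2-SVP in the gas phase for the methyl member, -11.5 kcal/mol, is lower than that for the hydrogen member, -8.6 kcal/mol.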